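Start with what sits where. The first molecule is `Cl[C:1]#[N+:7][N-:8]c1ccccc1`: a chlorine on C1, which is triple-bonded to N7, and N7 is joined to N8. N7 has the formal plus, and N8 has the formal minus and a phenyl ring. The second molecule is `c1cncc([C:5]#[CH:4])c1`: a terminal triple bond, with the pyridyl ring on C5 and a hydrogen on C4. The reacting ends are C1 and N8 on one side, C5 and C4 on the other, and there are two ways to pair them. Both pairings close a five-membered ring with two new bonds.

Pairing one, the substituted carbon at carbon path, is `Cl[C:1]#[N+:7][N-:8]c1ccccc1.c1cncc([C:5]#[CH:4])c1>>Cl[c:1]1[n:7][n:8](-c2ccccc2)[cH:4][c:5]1-c1cccnc1`. Here C1-C5 forms and N8-C4 forms, which gives `Clc1nn(-c2ccccc2)cc1-c1cccnc1`, with the chlorine-bearing carbon bonded to the pyridyl-bearing carbon. Pairing two, the substituted carbon at nitrogen path, is `Cl[C:1]#[N+:7][N-:8]c1ccccc1.c1cncc([C:5]#[CH:4])c1>>Cl[c:1]1[n:7][n:8](-c2ccccc2)[c:5](-c2cccnc2)[cH:4]1`. Here C1-C4 forms and N8-C5 forms, which gives `Cl[c:1]1[cH:4][c:5](-c2cccnc2)[n:8](-c2ccccc2)[n:7]1`, with the pyridyl ring on the carbon bonded to N8, right beside the phenyl ring.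

The forecaster reasoned that the chlorine on C1 would make the dipole an electrophilic partner. The forecaster expected the dipole's empty orbital and the alkyne's filled orbital to control the pairing. The forecaster reasoned that the larger lobes would sit on C1 and on C4 because the pyridyl ring would delocalize density away from C5. The forecaster argued that matching large lobe to large lobe would favour forming C1-C4. The forecaster judged that the pyridyl ring beside the phenyl on N8 would pull the other way, but that the electronic matching would outweigh this repulsion. The forecaster expected that the path forming C1-C4 and N8-C5 would have the lower barrier, and it guessed a definite size for the gap.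

Unless something else is named, barriers are counted from the separated molecules and given in electronic energy, in the gas phase, at ωB97M-V/def2-TZVP//B3LYP-D3(BJ)/def2-SVP. On the ordering of the two barriers: the blind forecast that the substituted carbon at nitrogen path would have the lower barrier holds: the barrier in electronic energy above the separated molecules at ωB97M-V/def2-TZVP//B3LYP-D3(BJ)/def2-SVP in the gas phase on the substituted carbon at nitrogen path, 2.4 kcal/mol, is lower than that on the substituted carbon at carbon path, 5.4 kcal/mol. The blind forecast of 2.0 kcal/mol for the gap by which the substituted carbon at nitrogen path would lie below the other, both barriers taken in electronic energy above the separated molecules at ωB97M-V/def2-TZVP//B3LYP-D3(BJ)/def2-SVP in the gas phase, came out 1.0 kcal/mol too small, which counts as a hit.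

Now the transition states, beginning with what the two paths share. In each path the reacting atoms form a ring of five atoms. By bond order is meant the Wiberg bond order in the IAO basis, by charge the IAO charge, at B3LYP-D3(BJ)/def2-SVP. How far have the new bonds come? The transition state is early in both paths. C1-C5 has covered 15% of the way to its product bond order at the transition state of the substituted carbon at carbon path, and N8-C4 has covered 13% of the way to its product bond order. Put as a plain statement, at the transition state of the substituted carbon at carbon path, C1-C5 and N8-C4 are about equally far along. In the other pairing, C1-C4 has covered 15% of the way to its product bond order at the transition state of the substituted carbon at nitrogen path, and N8-C5 has covered 7% of the way to its product bond order.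

What about the charges? The two paths are about the same in the charge on C1 and the charge on N8, all at the transition state. Next, the two alkyne carbons. Pairing one puts -0.04 e on C5 at the transition state of the substituted carbon at carbon path and -0.19 e on C4. Across the fork, the two carbons carry -0.03 e on C5 at the transition state of the substituted carbon at nitrogen path and -0.21 e on C4.

Back to the energies, with the two paths side by side: the barrier in electronic energy above the separated molecules at ωB97M-V/def2-TZVP//B3LYP-D3(BJ)/def2-SVP in the gas phase of the substituted carbon at carbon path lies 3.0 kcal/mol above that of the substituted carbon at nitrogen path. The substituted carbon at nitrogen path is favoured over the substituted carbon at carbon path, of the paths computed. As for the two products, the reaction energy in electronic energy between the separate, relaxed molecules of the two sides at ωB97M-V/def2-TZVP//B3LYP-D3(BJ)/def2-SVP in the gas phase on the substituted carbon at nitrogen path, -116.0 kcal/mol, and that on the substituted carbon at carbon path, -116.4 kcal/mol, are about the same. One last check on the two paths: the barrier in electronic energy above the separated molecules at B3LYP-D3(BJ)/def2-SVP in the gas phase on the substituted carbon at carbon path, 1.6 kcal/mol, is higher than that on the substituted carbon at nitrogen path, -2.7 kcal/mol.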